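`COc1ccccc1[S@@:2](C)=O.C[C:6](=[O:4])[O:5][OH:8]`

At the sulfur S2 of the sulfoxide `COc1ccccc1[S@@:2](C)=O` three groups are drawn: a methyl group, an oxygen held by a double bond, and a benzene ring. That ring carries a methoxy group on the carbon next to the ring carbon bonded to S2. In the peracid `C[C:6](=[O:4])[O:5][OH:8]`, C6 bears a methyl group, the doubly bonded O4 and the singly bonded O5. O5 is joined to O8, and O8 carries the hydrogen H8. The whole change is drawn as `COc1ccccc1[S@@:2](C)=O.C[C:6](=[O:4])[O:5][OH:8]>>COc1ccccc1[S@@:2](C)(=O)=[O:8].C[C:6]([OH:4])=[O:5]`. The step drawn here, read from left to right, is an oxidation of a sulfoxide to a sulfone by a peracid.

Comparing the two sides atom by atom, two bonds form and two break. The oxygen O8 parts from the peracid and ends on sulfur: S2-O8 forms and O8-O5 breaks. The hydrogen H8 passes from one oxygen of the peracid to another: O8-H8 breaks and H8-O4 forms. H8 thus ends on O4, the oxygen drawn as the carbonyl oxygen of the peracid, and O5, the oxygen that was bonded to O8, carries no hydrogen in the product.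

The two oxygens on C6 exchange their roles as drawn: O5-C6 rises to a double bond, and C6-O4 drops to a single bond. C6 keeps its methyl group, and the acid `CC(=O)O` results. On the sulfur side, S2 keeps its methyl group, the benzene ring and its original oxygen, and takes on O8 as a second doubly bonded oxygen. S2 then carries four groups in the sulfone `COc1ccccc1[S:2](C)(=O)=[O:8]`. The methoxy group stands beside this change: its bonds are drawn alike on both sides, and the ring carbon next to the one bonded to S2 still bears it in the product.

The drawing fixes which bonds differ between the two ends and gives no sequence among them. A path followed from the saddle point down to both ends supplies that missing information. The question for this step is how far its four forming and breaking bonds have come at the saddle point, and where that places the step among others of its class.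

Counted from the complex of the two partners, the energies are electronic, at B3LYP-D3(BJ)/def2-SVP in the gas phase; how far a bond has come is measured by the share made of its change in Wiberg bond order from end to end of the path. The barrier comes to 13.2 kcal/mol, the reaction energy to -61.9 kcal/mol. The saddle point in numbers: S2-O8 2.10 Å (bond order 0.35), H8-O4 1.73 Å (bond order 0.12), O8-H8 1.00 Å (bond order 0.73) and O8-O5 1.82 Å (bond order 0.49). On the mean the four forming and breaking bonds have come 24% of their way at the saddle point; the 47 steps of its class computed alike show a median of 24%, eight of ten between 21% and 26%: this step lies inside that span. Up to a reaction energy of -64.1 kcal/mol, their median, these steps make up the more downhill half, with saddle points at a median of 23%; the other half at 25%: 2 points apart, the more downhill half the less far along, but step by step the tie is weak (a correlation of +0.46 between reaction energy and progress; under +0.50): in this class the two halves do not part clearly; this step is of the less downhill half. Its class beside two others computed alike, in the order of their median reaction energies; each gives that median and the median of how far the bonds have come at the saddle points: this step's own class, 47 steps: -64.1 kcal/mol, 24%; 206 steps of the kind a propargyl Claisen-type [3,3]-sigmatropic rearrangement to an allene: -23.6 kcal/mol, 39%; 38 steps of the kind a [2,3] rearrangement of an allyl sulfinate to an allyl sulfone: +3.2 kcal/mol, 46%. On a next step of this step's class allow for 3 points to either side of the class's median: eight of ten or more of its steps lie within that. A basis as small as def2-SVP describes oxidised sulfur poorly. On the same geometries the more reliable ωB97M-V/def2-TZVP gives this step a reaction energy of -76.3 kcal/mol. At ωB97M-V/def2-TZVP the median reaction energy for this step's class would be about -78 kcal/mol in place of -64.1 kcal/mol. At ωB97M-V/def2-TZVP the median reaction energy for the [2,3] rearrangement of an allyl sulfinate to an allyl sulfone would be about -11 kcal/mol in place of +3.2 kcal/mol, so over half of the steps counted for it are downhill, not uphill.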